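Bonds to sort out in `C[S@@:7](=[O:5])[CH2:6][CH2:4]c1ccc(C#N)cc1>>C[S:7][OH:5].N#Cc1ccc([CH:4]=[CH2:6])cc1`: H4-O5 has to be made, H4-C4 and C6-S7 have to be broken, O5-S7 drops to a single bond, and C4-C6 rises to a double bond. The step drawn here, read from left to right, is a sulfoxide syn elimination.

Note for later, starting with what's on the left: the reactant is a single molecule, `C[S@@:7](=[O:5])[CH2:6][CH2:4]c1ccc(C#N)cc1`. Its sulfur, S7, carries three groups as drawn: a methyl group, O5 and the methylene carbon C6, and the drawing fixes the configuration at S7. C6 bears two hydrogens and links S7 to C4. C4 also bears two hydrogens, one of them named H4, and it is bonded to a benzene ring with a cyano group para to the point of attachment. So the chain between ring and sulfur is two carbons long, and the reacting atoms run O5, S7, C6, C4, H4. No second reactant enters the step: H4 ends on O5, an atom of the same molecule. The methyl group on sulfur and the cyano group carry none of the changing bonds, and the ring keeps all of its bonds too.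

Two bonds break and one forms. C6-S7 is the one link between the sulfur part and the carbon part, so its loss gives two molecules. New in `C[S:7][OH:5]` is the oxygen-hydrogen bond H4-O5, with S7 bearing the methyl group and O5. New in `[CH2:6]=[CH:4]c1ccc(C#N)cc1` is the double bond C4-C6, with C4 bearing the ring and one hydrogen, and C6 a methylene end.

Barriers from the reactant at its lowest located minimum, in electronic energy, in the gas phase, on geometries optimised at B3LYP-D3(BJ)/def2-SVP. Between M06-2X/def2-TZVP and ωB97M-V/def2-TZVP this step's barrier moves by +1.9 kcal/mol: from 31.2 kcal/mol to 33.1 kcal/mol. In its class, 60 steps computed alike, the same change comes to +1.6 kcal/mol in the median and to between +1.2 kcal/mol and +1.8 kcal/mol in eight of ten: this step lies over the upper end of that span. For a next step of this class computed alike: add the class's median to the barrier at M06-2X/def2-TZVP and allow for 0.4 kcal/mol: in eight of ten or more of these steps the sum lay that near the barrier at ωB97M-V/def2-TZVP. For this step too the sum came within the allowance: 32.8 kcal/mol, 0.3 kcal/mol from its barrier at ωB97M-V/def2-TZVP; that allowance is the span's longer side: a step can lie beyond the nearer end of the span and within the allowance; with nothing added the two barriers lie 1.9 kcal/mol apart; this step is itself among the 60 steps counted.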